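Look at the two imines on the board, `[CH2:3]=[N:8]CC#N` and `[CH2:3]=[N:8]c1ccccc1F`, and at methanol, `CO`, which is the same in both cases. Each imine carries its group directly on N8, and C3, the other end of the imine, is the direct neighbour of N8. In the cyanomethyl group a methylene stands between N8 and the cyano group. In the 2-fluorophenyl group N8 is bonded straight to the ring, and the fluorine sits on the ring carbon next to that point of attachment.

What happens to these molecules? Here is the cyanomethyl member as drawn: `[CH3:1][OH:9].N#CC[N:8]=[CH2:3]>>[CH2:1]=[O:9].N#CC[NH:8][CH3:3]`. H1-C3 and H9-N8 form. H1-C1 and O9-H9 break. C1-O9 rises to a double bond and C3-N8 drops to a single bond. The 2-fluorophenyl member changes the same bonds.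

What would you guess from the structures alone? The forecaster reasoned that the ring would stabilise the imine by conjugation and that part of this would be given up on the way to the transition state. It reasoned too that the ring would draw density from N8 and make that nitrogen a poorer acceptor for the proton. The cyanomethyl group was thought to act only inductively through its methylene and to make C3 a more willing hydride acceptor. The nitrogen lone pair should stay available for the proton in that imine. The forecaster concluded that the cyanomethyl imine would have the lower barrier, with a clear gap between the two.

The level is ωB97M-V/def2-TZVP//B3LYP-D3(BJ)/def2-SVP in the gas phase and the energies are given in electronic energy, unless something else is named; a barrier is counted from the separated molecules. The blind forecast that the cyanomethyl member would have the lower barrier does not hold: the barrier in electronic energy above the separated molecules at ωB97M-V/def2-TZVP//B3LYP-D3(BJ)/def2-SVP in the gas phase for the 2-fluorophenyl member, 28.1 kcal/mol, is lower than that for the cyanomethyl member, 30.2 kcal/mol. As to the size of the gap, the blind forecast of 2.5 kcal/mol for the gap by which the cyanomethyl member would lie below the other, both barriers taken in electronic energy above the separated molecules at ωB97M-V/def2-TZVP//B3LYP-D3(BJ)/def2-SVP in the gas phase, came out 4.6 kcal/mol too large. How far apart do the two members stand? The barrier in electronic energy above the separated molecules at ωB97M-V/def2-TZVP//B3LYP-D3(BJ)/def2-SVP in the gas phase of the cyanomethyl member lies 2.1 kcal/mol above that of the 2-fluorophenyl member.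

Now open up each transition state. The charges are IAO charges and the bond orders are of Wiberg's kind, in the IAO basis, at B3LYP-D3(BJ)/def2-SVP. Where do you look? Start at N8, the atom that carries the group, and ask about H9-N8. The cyanomethyl member has H9-N8 at 1.19 Å at the transition state of the cyanomethyl member, and the 2-fluorophenyl member has H9-N8 at 1.16 Å at the transition state of the 2-fluorophenyl member. At the other end of H9, O9-H9 at the transition state of the 2-fluorophenyl member, 1.33 Å, is longer than that bond at the transition state of the cyanomethyl member, 1.28 Å.

Then turn to the other hydrogen, H1, on its way from C1 to C3. The cyanomethyl member has H1-C3 at 1.48 Å at the transition state of the cyanomethyl member, and the 2-fluorophenyl member has H1-C3 at 1.51 Å at the transition state of the 2-fluorophenyl member. The two members are about the same in the H1-C1 distance, the charge on H1, the charge on C1, the charge on H9 and the charge on C3, all at the transition state.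

How evenly do the bonds change within each member? At the transition state of the cyanomethyl member, H9-N8 is further along than H1-C3, and at the transition state of the cyanomethyl member, O9-H9 and H9-N8 are about equally far along. At the transition state of the 2-fluorophenyl member, H9-N8 is further along than H1-C3, and O9-H9 and H9-N8 are about equally far along at the transition state of the 2-fluorophenyl member. The transition state is central in both members.

What about the two heavy atoms between which H9 moves? The charge on N8 at the transition state of the cyanomethyl member, -0.30 e, is more negative than that at the transition state of the 2-fluorophenyl member, -0.26 e. On the oxygen side, the charge on O9 at the transition state of the 2-fluorophenyl member, -0.52 e, is more negative than that at the transition state of the cyanomethyl member, -0.49 e.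

And where does the step end? The reaction energy in electronic energy between the separate, relaxed molecules of the two sides at ωB97M-V/def2-TZVP//B3LYP-D3(BJ)/def2-SVP in the gas phase for the cyanomethyl member, -4.3 kcal/mol, is higher than that for the 2-fluorophenyl member, -8.5 kcal/mol.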